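`C[C:1](=[CH2:2])[C:7](F)=[CH2:6].C1CC1[CH:8]=[O:5]>>C[C:1]1=[C:7](F)[CH2:6][C@H:8](C2CC2)[O:5][CH2:2]1`

`C[C:1](=[CH2:2])[C:7](F)=[CH2:6].C[CH:8]=[O:5]>>C[C:1]1=[C:7](F)[CH2:6][C@H:8](C)[O:5][CH2:2]1`

Taken from left to right as drawn, the one reaction is a hetero-Diels-Alder reaction of a diene with a heterodienophile and so is the other.

Both reactions start from one and the same diene: four carbons in a row, C2, C1, C7 and C6, with double bonds C1-C2 and C6-C7, a methyl group on C1 and a fluorine on C7. Its partner on the left-hand side is in each case an aldehyde, with C8 double-bonded to O5 and a hydrogen on C8. The right-hand side of each reaction is one molecule, a six-membered ring of C1, C7, C6, C8, O5 and C2, with one oxygen in it. Two bonds stand there that the left-hand side does not have: C6-C8 and C2-O5. C1-C2 drops to a single bond, C6-C7 drops to a single bond and C8-O5 drops to a single bond, while C7-C1 rises to a double bond.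

The one group that is changed stands on C8: a cyclopropyl ring in the cyclopropyl member, a methyl group in the methyl member. On the left-hand side it sits directly on the aldehyde carbon, an atom whose bonds change. On the right-hand side it sits on that same atom, now the ring carbon bonded to C6 and O5.

At neither level is a structure relaxed again: reactants and products stand as optimised at B3LYP-D3(BJ)/def2-SVP; either member's reaction energy is a difference between the separate, relaxed molecules of the two sides: right-hand side less left-hand side; a difference of 1.0 kcal/mol or less is too close to call; above that, the lower reaction energy is the more negative or less positive one; the four reaction energies are electronic energies, computed for the gas phase.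

The cyclopropyl member has a reaction energy of -24.1 kcal/mol at B3LYP-D3(BJ)/def2-SVP, the methyl member one of -27.7 kcal/mol, so that the methyl member lies 3.6 kcal/mol lower.

The cyclopropyl member's reaction energy at B3LYP-D3(BJ)/def2-TZVP amounts to -17.8 kcal/mol, the methyl member's to -21.0 kcal/mol; the two differ by 3.2 kcal/mol, with the methyl member the lower.

The difference, the methyl member's reaction energy less the cyclopropyl member's, is what a formal exchange would cost or give: the methyl member's reaction forwards together with the cyclopropyl member's backwards.

Putting B3LYP-D3(BJ)/def2-TZVP in place of B3LYP-D3(BJ)/def2-SVP shifts the cyclopropyl member's reaction energy by +6.3 kcal/mol and the methyl member's by +6.7 kcal/mol; that takes the difference from -3.6 kcal/mol to -3.2 kcal/mol: a change of 0.4 kcal/mol.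

For 527 pairs from 530 reactions of the class, the median sizes are 6.7 kcal/mol for the shift of a reaction energy and 0.4 kcal/mol for the change of a difference; in eight pairs out of ten the change stays at 1.0 kcal/mol or less; for the 381 pairs that can be ranked at B3LYP-D3(BJ)/def2-SVP, the ranking at B3LYP-D3(BJ)/def2-TZVP is the same in 360, reversed in 2 and too close to call in 19; that count includes this pair.

If the pair is a new one of this class, take the difference as it stands at B3LYP-D3(BJ)/def2-SVP and use that value at B3LYP-D3(BJ)/def2-TZVP: eight pairs out of ten stay within 1.0 kcal/mol; of the 381 ranked pairs the ranking survives in 360; the 0.4 kcal/mol of a difference compares with 6.7 kcal/mol for a reaction energy on its own: at least double; whether either level is right in itself, these counts do not say.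

In this pair the difference changes by 0.4 kcal/mol, within the rule's 1.0 kcal/mol; the ranking is the same both times: the methyl member lies lower at B3LYP-D3(BJ)/def2-SVP and at B3LYP-D3(BJ)/def2-TZVP.

How often such an estimate holds was counted on some computed cases of the class; for further cases it may hold less often.

With the geometries unchanged, a better level, ωB97M-V/def2-TZVP, gives reaction energies of -25.0 kcal/mol for the cyclopropyl member and -27.7 kcal/mol for the methyl member.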